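Look at what sits around the reacting atoms in the starting material, `C[N+:8](C)([CH2:9][C:5](C1CC1)=[CH2:4])[O-:1]`, and in the product, `C[N:8](C)[O:1][CH2:4][C:5](C1CC1)=[CH2:9]`. As drawn, from left to right, this step is a [2,3]-Meisenheimer rearrangement of an allylic amine oxide.

In the starting material, N8 carries two methyl groups, the oxygen O1 and the carbon C9. N8 bears a formal plus charge and O1 a formal minus charge, and the molecule as a whole is neutral. C9 is joined to C5, an alkene carbon, and C5 is double-bonded to the terminal carbon C4. Both C4 and C9 are methylene carbons with two hydrogens each. The one substituent on this three-carbon allyl unit is the cyclopropyl group on its middle carbon, C5.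

The product is an uncharged molecule with no formal charges on any atom. Its oxygen O1 stands between N8 and C4, and its alkene ends in C9. The new bond is C4-O1, made between the oxygen and the methylene end of the alkene. C9-N8 breaks, which leaves N8 tied to the carbon skeleton through O1 alone. C5-C9 rises to a double bond, and C4-C5 drops to a single bond.

Both levels are run on one set of geometries, from B3LYP-D3(BJ)/def2-SVP; by reaction energy is meant the difference between the reactant and the product, each at its lowest located minimum; the comparison is of electronic energies in the gas phase. This step's reaction energy reads -15.9 kcal/mol at B3LYP-D3(BJ)/def2-SVP and -11.8 kcal/mol at B3LYP-D3(BJ)/def2-TZVP: a shift of +4.1 kcal/mol. Within the class, over 91 counted steps, the shift has its median at +3.5 kcal/mol; +2.6 kcal/mol to +4.5 kcal/mol holds eight of ten; this step is among those counted and lies inside that span. For a further step in this class, the reaction energy at B3LYP-D3(BJ)/def2-TZVP is estimated as the one at B3LYP-D3(BJ)/def2-SVP plus 3.5 kcal/mol, usually to within 1.0 kcal/mol (how far that span reaches from its median); the margin tells how well the one level can stand in for the other in this class, not how accurate either is. Worked on this step, -15.9 kcal/mol plus 3.5 kcal/mol makes -12.4 kcal/mol; at B3LYP-D3(BJ)/def2-TZVP the calculation gives -11.8 kcal/mol; the difference, 0.6 kcal/mol, is inside the margin; taken over unchanged, the value at B3LYP-D3(BJ)/def2-SVP would lie 4.1 kcal/mol from the one at B3LYP-D3(BJ)/def2-TZVP.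

How often such an estimate holds was counted on some computed cases of the class; for further cases it may hold less often.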